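Notes to self on the fragmentation of `CC(O)CC(=O)C(C)C`. On seeing the structures, the forecaster thought of a hydrogen shift coupled to a carbon-carbon cleavage around a closed loop of atoms.

What the drawing says. The whole change is `CC(C)[C:9](=[O:7])[CH2:3][CH:4](O)[CH3:8]>>O[CH:4]=[CH2:8].CC(C)[C:9]([OH:7])=[CH2:3]`. H8 sits on the methyl carbon C8. C8 is bonded to C4, the carbon that carries the hydroxyl group. C4 is bonded to C3, the methylene next to the carbonyl carbon C9, and C9 carries O7 and the isopropyl group. In the step the O7-H8 bond forms, C8-H8 breaks and C4-C3 breaks. C4-C8 rises to a double bond, C3-C9 rises to a double bond, and C9-O7 drops to a single bond. The products are `[CH2:8]=[CH:4]O` and `[CH2:3]=[C:9]([OH:7])C(C)C`. The reacting atoms H8, C8, C4, C3, C9 and O7 form a ring of six atoms at the transition state.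

Now the reasoning toward numbers. The forecaster reasoned that no charges need to be separated, so the barrier should depend on how much of the two old sigma bonds is given up ahead of any payback from the new bonds. It reasoned that pulling a hydrogen off an unactivated methyl carbon would be costly, and that the hydroxyl group on C4 would help the new double bond only slightly. The forecaster judged the carbonyl oxygen to be a good taker of hydrogen, and it thought the isopropyl group would stay a spectator. The barrier was expected in the upper range of thermal fragmentations of this type. For the geometry, the forecaster pictured C4-C3 stretched well past its starting length yet still partly intact. The hydrogen was expected roughly midway between C8 and O7. From that balance the forecaster concluded that the transition state would be central.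

Then the calculation, geometry to start with. The hydrogen travels from C8-H8 measuring 1.10 Å at the reactant end of the path. The optimised saddle point has C8-H8 measuring 1.33 Å at the transition state and O7-H8 measuring 1.26 Å. On the new bond to oxygen: the forecast of 1.28 Å for O7-H8 was 0.02 Å too long, which counts as a hit. The carbon-carbon bond starts with C4-C3 measuring 1.54 Å at the reactant end of the path, and the saddle point shows C4-C3 measuring 2.41 Å at the transition state. The forecast of 2.18 Å for C4-C3 was 0.23 Å too short.

Convention for the energy: energies are given in electronic energy at M06-2X/def2-TZVP//B3LYP-D3(BJ)/def2-SVP in the gas phase, unless something else is named, and a barrier is counted from the minimum at the reactant end of the path. The climb comes out as a barrier of 57.0 kcal/mol in electronic energy above the minimum at the reactant end of the path at M06-2X/def2-TZVP//B3LYP-D3(BJ)/def2-SVP in the gas phase. The blind forecast of 52.0 kcal/mol for the barrier in electronic energy above the minimum at the reactant end of the path at M06-2X/def2-TZVP//B3LYP-D3(BJ)/def2-SVP in the gas phase was 5.0 kcal/mol too low.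

How far along are the bonds at the top? A word on terms: by bond order is meant the Wiberg bond order in the IAO basis, by charge the IAO charge, at B3LYP-D3(BJ)/def2-SVP. For the hydrogen transfer, C8-H8 stands at 51% of its change in bond order at the transition state, and O7-H8 stands at 48% of its change in bond order. For the cleavage, C4-C3 stands at 71% of its change in bond order. Over the set, on average the three forming and breaking bonds stand at 57% of their change in bond order. As for where the saddle point lies, the blind forecast that the transition state would be central holds: the saddle point is central.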